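An ethoxy group and a chlorine atom sit on neighbouring carbons in the reactant, `CCO[CH2:2][C:4][Cl:3]`. The chlorine, Cl3, is bound to C4, the carbene carbon, which has two bonds, one to Cl3 and one to C2, and carries no hydrogen. C2 is a methylene carbon: it bears the ethoxy oxygen, the hydrogen named H2 and a second hydrogen that has no label. The ethyl part of the ethoxy group lies outside the named atoms. Neither structure contains a ring, and neither carries a formal charge. The reaction as drawn is `CCO[CH2:2][C:4][Cl:3]>>CCO/[CH:2]=[CH:4]/[Cl:3]`. As drawn, from left to right, this step is a 1,2-shift of hydrogen in a singlet carbene. Reactant and product are isomers, with one carbon chain in common and the ethoxy group and the chlorine on the same two carbons. The hydrogen that changes its place is H2, and it passes between two carbons that are directly bonded to each other. The H2-C2 bond breaks and the H2-C4 bond forms. The C2-C4 bond rises to a double bond. Cl3 is drawn on C4 in both structures, and the ethoxy oxygen is drawn on C2 in both. In the product, `CCO/[CH:2]=[CH:4]/[Cl:3]`, C4 bears Cl3 and the former H2, C2 bears the ethoxy group and one hydrogen, and the ethoxy group and Cl3 stand trans across the new double bond as drawn. Barriers from the reactant at its lowest located minimum, in electronic energy, in the gas phase, on geometries optimised at B3LYP-D3(BJ)/def2-SVP. This step's barrier is 5.7 kcal/mol at B3LYP-D3(BJ)/def2-SVP and 5.9 kcal/mol at ωB97M-V/def2-TZVP: it moves by +0.2 kcal/mol. Of its class 117 steps are computed alike: for them that move has a median of +0.8 kcal/mol, and eight of ten lie between -0.7 kcal/mol and +2.2 kcal/mol: this step lies inside that span. Add the class's median to a barrier at B3LYP-D3(BJ)/def2-SVP: in eight of ten or more of these steps the sum lay within 1.5 kcal/mol of the barrier at ωB97M-V/def2-TZVP; on a next step of the class allow for as much. For this step the sum is 6.5 kcal/mol and the barrier at ωB97M-V/def2-TZVP 5.9 kcal/mol: 0.6 kcal/mol apart, within the allowance; with nothing added the two barriers lie 0.2 kcal/mol apart; this step is one of the 117 steps counted.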